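At the reactant end of the path, the two partners are the alkyne `Fc1ccc(C[C:6]#[CH:9])cc1` and the sulfenic acid `C[S:4][OH:8]`. In the alkyne, C9 is the terminal carbon of the triple bond and carries its own hydrogen; C6 is the inner carbon, and a methylene group links it to a six-membered ring with a fluorine opposite that link. In the acid, S4 carries a methyl group and O8, and O8 carries H8. The whole step as drawn is `Fc1ccc(C[C:6]#[CH:9])cc1.C[S:4][OH:8]>>C[S@:4](/[CH:9]=[CH:6]/Cc1ccc(F)cc1)=[O:8]`. As drawn, from left to right, this step is a syn addition of a sulfenic acid to an alkyne over five centres, giving the vinyl sulfoxide.

Reading the two sides against each other shows what changes. C9-S4 forms and C6-H8 forms, while O8-H8 breaks: two bonds form and one breaks. C6-C9 drops to a double bond, and S4-O8 rises to a double bond. H8 thus passes from O8 to C6, S4 gains C9 as a new neighbour, and O8 ends up bonded to S4 alone. The ring and the methyl group are drawn alike on both sides. In the drawn product `C[S@@:4](=[O:8])/[CH:9]=[CH:6]/Cc1ccc(F)cc1`, S4 holds the methyl group, O8 and C9, and C9 is doubly bonded to C6, which carries the former H8 and the methylene group.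

The path between these two sides now comes in. What follows is electronic energy at B3LYP-D3(BJ)/def2-SVP in the gas phase wherever nothing else is named, with each barrier counted from the complex of the two partners. The charges are IAO charges and the bond orders are of Wiberg's kind, in the IAO basis.

Where on that path does the transition state lie? The transition state lies at 44% of the stretch of the path in which the bonds change. At that point the bonds to look at are O8-H8 and C6-H8, both on H8, and C9-S4 on S4. 44% into the stretch of the path in which the bonds change, the electronic energy at B3LYP-D3(BJ)/def2-SVP in the gas phase stands at 20.1 kcal/mol above the complex of the two partners; C6-H8 is 1.45 Å long (bond order 0.35), C9-S4 is 2.35 Å long (0.41), O8-H8 is 1.16 Å long (0.52). The climb to that point comes out as a barrier of 20.1 kcal/mol at B3LYP-D3(BJ)/def2-SVP in the gas phase, in electronic energy, above the complex of the two partners. The calculation also gives a barrier of 23.0 kcal/mol at ωB97M-V/def2-TZVP//B3LYP-D3(BJ)/def2-SVP in the gas phase, in electronic energy, above the complex of the two partners.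

How early or late is this transition state? Early or late is judged here by the bond orders: on average the three forming and breaking bonds have come 40% of their way at the transition state (early under 40%, late over 60%), which makes it central; the place on the way, in per cent of the stretch, is a second measure.

Do O8-H8 and C6-H8, the two bonds on H8, change one after the other or together? Along the path O8-H8 and C6-H8 change together. And how do these two bonds compare at the saddle point itself? At the transition state, O8-H8 and C6-H8 are about equally far along. Where along the stretch does each of the three bonds reach its midpoint? C6-H8 is half changed at 47% of the stretch of the path in which the bonds change; C9-S4 is half changed at 46% of that stretch; O8-H8 is half changed at 47% of that stretch. Along the path the bonds change in one stage.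

Then the bonds to look at are again C6-H8, C9-S4 and O8-H8, at a point beyond the transition state. 99% into the stretch of the path in which the bonds change, the electronic energy at B3LYP-D3(BJ)/def2-SVP in the gas phase stands at 7.5 kcal/mol below the complex of the two partners; C6-H8 is 1.10 Å long (bond order 0.86), C9-S4 is 1.88 Å long (0.83), O8-H8 is 1.87 Å long (0.06). The path goes on beyond the point at 99% of that stretch: the energy there is still 7.7 kcal/mol above the minimum at the product end of the path. The step has a reaction energy of -15.2 kcal/mol at B3LYP-D3(BJ)/def2-SVP in the gas phase, in electronic energy, between the minima at the two ends of the path. A basis as small as def2-SVP describes oxidised sulfur poorly. With the geometries unchanged, a better level, ωB97M-V/def2-TZVP, gives this step a reaction energy of -23.9 kcal/mol.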